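`C[C:4]1=[CH:3][CH:8]=[C:6](Br)[CH2:9][S:5](=O)(=O)[CH2:10]1`

Notes to self, reading the drawing. The sulfur S5 sits in the ring with two oxygens on it, flanked by two methylene carbons, C9 and C10. C9 is bonded to C6, which bears the bromine; C10 is bonded to C4, which bears the methyl group. C3 and C8 each carry one hydrogen and link C4 to C6. The ring is seven-membered: S5, C9, C6, C8, C3, C4, C10. The reaction as drawn: `C[C:4]1=[CH:3][CH:8]=[C:6](Br)[CH2:9][S:5](=O)(=O)[CH2:10]1>>C[C:4](/[CH:3]=[CH:8]\[C:6](Br)=[CH2:9])=[CH2:10].O=[S:5]=O`.

The step drawn here, read from left to right, is a cheletropic loss of sulfur dioxide from a 2,7-dihydrothiepine 1,1-dioxide to a hexa-1,3,5-triene whose middle double bond is cis along the chain.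

The left side is one molecule, this ring compound, with its double bonds between C3 and C4 and between C6 and C8. The right side is two molecules: sulfur dioxide, built around S5, and an open chain of six carbons running C10, C4, C3, C8, C6, C9. C9-S5 breaks. C10-S5 breaks. C9-C6 rises to a double bond, C8-C3 rises to a double bond, and C4-C10 rises to a double bond. C6-C8 drops to a single bond, and C3-C4 drops to a single bond. C9 and C10 are ring methylenes on the left and terminal methylenes on the right.

Reaction energies are differences between the separate, relaxed molecules of the two sides; all energies are electronic energies in the gas phase; both levels are run on one set of geometries, from B3LYP-D3(BJ)/def2-SVP. At B3LYP-D3(BJ)/def2-SVP this step's reaction energy is 18.2 kcal/mol; at ωB97M-V/def2-TZVP it is 24.6 kcal/mol: the reaction energy shifts by +6.4 kcal/mol. For this class (137 counted steps), the shift has a median of +7.2 kcal/mol, eight of ten from +5.3 kcal/mol to +8.6 kcal/mol; this step, one of those counted, lies inside that span. On a further step of the class, the reaction energy at ωB97M-V/def2-TZVP is estimated as the one at B3LYP-D3(BJ)/def2-SVP plus 7.2 kcal/mol, allowing 1.9 kcal/mol (how far that span reaches from its median); what the margin covers is the shift's spread among the counted steps, not the error of either level. For this step the rule yields 18.2 kcal/mol plus 7.2 kcal/mol, that is 25.4 kcal/mol; the value computed at ωB97M-V/def2-TZVP is 24.6 kcal/mol; the two values lie 0.8 kcal/mol apart, inside the margin; if the 7.2 kcal/mol is left out, the gap comes to 6.4 kcal/mol.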